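`C[C:1]1=[CH:2][C:5](C)(C)[S:8][CH:7]=[CH:9]1>>C/[C:1]([CH:2]=[C:5](C)C)=[CH:9]/[CH:7]=[S:8]`

`C[C:5]1(C)[CH:2]=[C:1](c2ccc(Br)cc2)[CH:9]=[CH:7][S:8]1>>C[C:5](C)=[CH:2]/[C:1](c1ccc(Br)cc1)=[CH:9]\[CH:7]=[S:8]`

The pair shown is made of two reactions of a single class: each time, from left to right as drawn, a six-electron ring opening of a 2H-thiopyran, in which the bond from sulfur to the saturated ring carbon breaks, to an open-chain thiocarbonyl compound with a cis middle double bond.

The methyl member and the 4-bromophenyl member share one skeleton. On the left-hand side of each stands a six-membered ring of five carbons and one sulfur, and that ring holds two double bonds. Its saturated carbon, C5, carries a pair of methyl groups in both reactions and is bonded to the sulfur, S8. Reading around the ring from S8, the atoms are C7, C9, C1 and C2, and C2 closes the ring at C5.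

On the right-hand side of each reaction stands an open chain with C5 at one end and S8 at the other. S8-C5 breaks. The right-hand side has three double bonds that the left-hand side lacks: C5-C2, C1-C9 and S8-C7 each rises to a double bond. In exchange, C2-C1 and C9-C7 each drops to a single bond. The chain C5, C2, C1, C9, C7, S8 reads double, single, double, single, double.

The one group that differs is bonded to C1: a methyl group in the methyl member, a 4-bromophenyl group in the 4-bromophenyl member. On both sides it sits directly on an atom whose bonds change. On the left-hand side that atom is a ring carbon, and on the right-hand side it is an inner carbon of the chain.

Lower means more negative or less positive, and a lower member is named only where the two differ by more than 1.0 kcal/mol; neither kind of energy has structures of its own: structures and harmonic frequencies are those of B3LYP-D3(BJ)/def2-SVP; either member's reaction energy is a difference between the reactant and the product, each at its lowest located minimum: right-hand side less left-hand side; what is compared throughout is the reaction energy at B3LYP-D3(BJ)/def2-SVP in the gas phase; each free energy is that of ideal gases at 1 atm and 298.15 K.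

The methyl member has a reaction energy of 13.4 kcal/mol in electronic energy, the 4-bromophenyl member one of 14.5 kcal/mol: the methyl member is lower in reaction energy by 1.1 kcal/mol.

In free energy the reaction energy of the methyl member is 10.9 kcal/mol and that of the 4-bromophenyl member 11.7 kcal/mol, 0.8 kcal/mol from each other: no lower member is named.

On paper, the 4-bromophenyl member's reaction forwards and the methyl member's backwards add up to an exchange, whose energy is the 4-bromophenyl member's reaction energy less the methyl member's.

On going from electronic energy to free energy the reaction energy of the methyl member shifts by -2.5 kcal/mol, the one of the 4-bromophenyl member by -2.8 kcal/mol; the difference reads +1.1 kcal/mol in electronic energy and +0.8 kcal/mol in free energy and so changes by 0.3 kcal/mol.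

From 205 reactions of this class 222 pairs were formed and counted: a pair's difference changes by a median of 0.3 kcal/mol, against 2.8 kcal/mol for a reaction energy alone, both as sizes; in eight pairs out of ten the change is 0.6 kcal/mol or less; for the 181 pairs that can be ranked in electronic energy, the ranking in free energy is the same in 171, reversed in none and too close to call in 10; this pair was itself counted for the class.

If a further pair from the class is to be judged, estimate the difference in free energy by the one in electronic energy; eight times out of ten the two lie within 0.6 kcal/mol; of the 181 ranked pairs the ranking survives in 171; one reaction energy alone shifts by 2.8 kcal/mol in the median, at least double the 0.3 kcal/mol of a difference; what is measured is the change of the kind of energy, not the error of the harmonic treatment.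

This pair: a change of 0.3 kcal/mol in the difference, within the 0.6 kcal/mol that covers eight pairs in ten; the ranking that can be given in electronic energy, with the methyl member lower, is too close to call in free energy.

How often such an estimate holds was counted on some computed cases of the class; for further cases it may hold less often.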